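Trust the drawing and nothing else to begin with. In `COC(=O)N[c:8]1nc[cH:4][n:6][n:9]1` C8 carries an amino nitrogen, and that nitrogen bears a methoxycarbonyl group. C8 sits next to N9 in the ring. C4 carries a hydrogen and sits next to N6, and N6 and N9 are bonded to each other. In `[CH:1]#[C:3]c1cccnc1` the triple bond runs from C3, which carries the pyridine ring, to C1, which carries a hydrogen. The reaction as drawn is `COC(=O)N[c:8]1nc[cH:4][n:6][n:9]1.c1cncc([C:3]#[CH:1])c1>>COC(=O)N[c:8]1nc[cH:4][cH:1][c:3]1-c1cccnc1.[N:6]#[N:9]`. Read from the drawing, C8-C3 and C4-C1 are new bonds, while C8-N9 and N6-C4 are lost. N6 and N9 leave the ring as `N#N`, and the rest of the two partners ends as `COC(=O)Nc1ncccc1-c1cccnc1`.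

The step drawn here, read from left to right, is a Diels-Alder reaction of a triazine or pyridazine with an alkyne in which dinitrogen leaves in the same kinetic step. From the saddle point the path followed at this level leads down to the aromatic ring and dinitrogen and passes the bicyclic adduct's geometry without stopping at a minimum.

Before any claim on bonds or energies, the terms need pinning down: barriers are counted from the complex of the two partners; unless something else is named they are given in electronic energy, in the gas phase, at B3LYP-D3(BJ)/def2-SVP. For the bonds, by bond order is meant the Wiberg bond order in the IAO basis, by charge the IAO charge.

Take the four bonds by their atoms. How far apart stand C4 and C1, and C8 and C3, and what state are C8-N9 and N6-C4 in? In the calculation, the point at 2% of the stretch of the path in which the bonds change has an electronic energy at B3LYP-D3(BJ)/def2-SVP in the gas phase of 17.1 kcal/mol above the complex of the two partners, with 2.76 Å for C8-C3 (bond order 0.05), 2.26 Å for C4-C1 (0.15), 1.36 Å for C8-N9 (1.30), 1.35 Å for N6-C4 (1.38).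

Where, on that stretch, does the saddle point sit? The transition state lies at 15% of the stretch of the path in which the bonds change. How high is it, and what does a second level of theory say? The path's own figure is a barrier of 25.4 kcal/mol at B3LYP-D3(BJ)/def2-SVP in the gas phase, in electronic energy, above the complex of the two partners. Beside it stands a barrier of 31.2 kcal/mol at ωB97M-V/def2-TZVP//B3LYP-D3(BJ)/def2-SVP in the gas phase, in electronic energy, above the complex of the two partners. Is a saddle point at that place early or late by the bonds themselves? Early or late is judged here by the bond orders: on average the four forming and breaking bonds have come 20% of their way at the transition state (early under 40%, late over 60%), which makes it early; the place on the way, in per cent of the stretch, is a second measure.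

Now the sequence, bond by bond. Do C4-C1 and C8-C3 change together, or one after the other? Along the path C8-C3 lags behind C4-C1. Where exactly? C4-C1 is half changed at 20% of the stretch of the path in which the bonds change, and C8-C3 is half changed at 40% of that stretch. And the two bonds that break, do they keep up with C8-C3? Along the path C8-N9 lags behind C8-C3, and along the path C8-C3 changes before N6-C4. Does one of C8-N9 and N6-C4 run ahead of the other? Along the path N6-C4 and C8-N9 change together. How close is close? N6-C4 is half changed at 70% of the stretch of the path in which the bonds change, and C8-N9 is half changed at 72% of that stretch. The path runs in two stages through a single transition state, with no minimum between them.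

One check remains. Which lengths do C8-C3, C4-C1, C8-N9 and N6-C4 show further along the stretch? Here, the point at 76% of the stretch of the path in which the bonds change has an electronic energy at B3LYP-D3(BJ)/def2-SVP in the gas phase of 11.7 kcal/mol below the complex of the two partners, with 1.49 Å for C8-C3 (bond order 1.04), 1.47 Å for C4-C1 (1.13), 1.78 Å for C8-N9 (0.57), 1.78 Å for N6-C4 (0.59). From the point at 76% of that stretch the energy has 76.7 kcal/mol yet to fall to the minimum at the product end of the path. The step carries a -88.4 kcal/mol reaction energy at B3LYP-D3(BJ)/def2-SVP in the gas phase, in electronic energy, between the minima at the two ends of the path.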